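`C#[C:6][C:9](O)(C=C)[C-:1]=[NH2+:4]`

The bonds of this step change within a ring of three atoms at the saddle point: C1, C6 and C9. In the reactant `C#[C:6][C:9](O)(C=C)[C-:1]=[NH2+:4]`, C9 is a carbon with four substituents, namely a hydroxyl group, a vinyl group, the ethynyl group attached through C6, and C1. As drawn, C1 bears a formal negative charge and is doubly bonded to N4, which bears the formal positive charge. In the product `C#[C:6]/[C:1]([NH2:4])=[C:9](\O)C=C`, the ethynyl group stands on C1. The whole event is a shift of that group from one carbon to its neighbour: C9-C6 breaks and C1-C6 forms. In the drawn structures C1-N4 drops to a single bond, leaving a neutral amino group, and C9-C1 rises to a double bond, whose two ends then hold the amino and the hydroxyl group. Both formal charges are gone in the product.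

The saddle point and the minima on both sides of it were optimised at B3LYP-D3(BJ)/def2-SVP, and every other level discussed below is a single point on those structures. Two questions are open. By how much does the barrier of this migration move when the level is changed while the structures are kept? And how high is it at each level?

One convention is needed at this point: unless something else is named, an energy here is an electronic energy at B3LYP-D3(BJ)/def2-SVP in the gas phase, and a barrier is counted from the minimum at the reactant end of the path.

The shifts are taken in turn, starting with the level whose name stands closest to the geometry's own. For the first of the two, set against B3LYP-D3(BJ)/def2-SVP, B3LYP/def2-SVP//B3LYP-D3(BJ)/def2-SVP moves the barrier, counted from the minimum at the reactant end of the path, by 0.5 kcal/mol, which counts as about the same, both in electronic energy in the gas phase. For the second, set against B3LYP-D3(BJ)/def2-SVP, M06-2X/def2-TZVP//B3LYP-D3(BJ)/def2-SVP raises the barrier, counted from the minimum at the reactant end of the path, by 3.2 kcal/mol, both in electronic energy in the gas phase. These statements concern three levels and one saddle point, and nothing beyond that is shown by them.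

As for the barriers themselves, keeping the structures of the saddle point and of the minima on both sides as B3LYP-D3(BJ)/def2-SVP gave them, the barrier in electronic energy above the minimum at the reactant end of the path in the gas phase is 26.1 kcal/mol at B3LYP-D3(BJ)/def2-SVP, 25.6 kcal/mol at B3LYP/def2-SVP and 29.3 kcal/mol at M06-2X/def2-TZVP.

The energy change across the step is the remaining item, in the same order of levels. At the geometry's own level the calculation finds a reaction energy of -44.9 kcal/mol in electronic energy between the minima at the two ends of the path at B3LYP-D3(BJ)/def2-SVP in the gas phase. The first single point yields a reaction energy of -45.6 kcal/mol in electronic energy between the minima at the two ends of the path at B3LYP/def2-SVP//B3LYP-D3(BJ)/def2-SVP in the gas phase. The second single point comes out with a reaction energy of -40.8 kcal/mol in electronic energy between the minima at the two ends of the path at M06-2X/def2-TZVP//B3LYP-D3(BJ)/def2-SVP in the gas phase.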